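Step to work through: `[CH:4]#[N+:2][S-:3].CN(C)C(=O)[CH:5]=[C:6](C)C>>CN(C)C(=O)[C@@H:5]1[CH:4]=[N:2][S:3][C:6]1(C)C`.

C4-C5 and S3-C6 have to be made, and those two are the bonds that form. No bond breaks as drawn. C4-N2 is drawn triple on the left and double on the right, and C5-C6 drops to a single bond.

Start with the small partner, `[CH:4]#[N+:2][S-:3]`. It is an open chain of three heavy atoms: C4 carries one hydrogen and is joined to N2, and N2 is joined to S3. N2 bears a formal positive charge and S3 a formal negative charge. The two ends of the chain are C4 and S3, and those are the atoms that take on new neighbours.

Now the other partner, `CN(C)C(=O)[CH:5]=[C:6](C)C`. Its carbon-carbon double bond runs between C5 and C6. C5 carries one hydrogen and the dimethylamide group, attached through the carbonyl carbon. C6 carries two methyl groups.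

Which end goes where? The drawn product settles that: C4 goes to the amide-bearing C5, and S3 goes to the dimethyl-bearing C6. Each partner therefore uses both of its ends, and a ring closes.

Read the result off `CN(C)C(=O)[C@@H:5]1[CH:4]=[N:2][S:3][C:6]1(C)C`. The ring has five atoms, in the order C5, C4, N2, S3, C6. C4 keeps its hydrogen and stays joined to N2 by a double bond. S3 sits between N2 and C6. C6 now has four carbon or sulfur neighbours and no hydrogen. C5 is the one stereocentre as drawn, and the amide stays on it as a side chain. Neither N2 nor S3 bears a formal charge in the product.

Each number in a solvent rests on single points at the gas-phase geometries, in electronic energy at B3LYP-D3(BJ)/def2-SVP, and is set against the gas phase; the barrier is counted from the complex of the two partners; up to 0.5 kcal/mol counts as about the same.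

The calculation gives a barrier of 13.6 kcal/mol in the gas phase.

For acetonitrile, the conductor-like model raises the barrier by 0.3 kcal/mol; SMD raises it by 0.4 kcal/mol: both count as about the same as in the gas phase.

For toluene, the conductor-like model raises the barrier by 0.2 kcal/mol; SMD raises it by 0.5 kcal/mol: both count as about the same as in the gas phase.

Between the two solvents in the conductor-like model the barrier differs by 0.1 kcal/mol, which counts as about the same.

Charges are IAO charges.

The labelled atoms are, as drawn, C4, N2 and S3 of the three-atom chain and C5 and C6 of the carbon-carbon double bond; at them C4-C5 and S3-C6 form, C4-N2 goes from triple to double, and C5-C6 drops to a single bond.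

Signs aside, the labelled atoms bear about as much charge at the transition state as at the reactant end of the path.

In every 100 steps computed alike whose labelled atoms bear about as much charge, signs aside, at the transition state, acetonitrile in the conductor-like model lowers the barrier in 47, raises it in 18 and leaves it about the same in 35: this step belongs to the 35 with about the same barrier; in SMD acetonitrile leaves this step's barrier about the same.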